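The 3-chlorophenyl member: `O=[C:7]1[CH2:9][C@@H:3](c2cccc(Cl)c2)[O:5]1>>O=[C:7]=[CH2:9].Clc1cccc([CH:3]=[O:5])c1`

The propyl member: `CCC[C@H:3]1[CH2:9][C:7](=O)[O:5]1>>CCC[CH:3]=[O:5].O=[C:7]=[CH2:9]`

Taken from left to right as drawn, the one reaction is a [2+2] cycloreversion of a beta-lactone to a ketene and a carbonyl compound and so is the other.

Both reactions start from the same core: a four-membered ring of C3, C9, C7 and O5, with a carbonyl oxygen on C7 outside the ring and two hydrogens on C9. That ring compound stands alone on the left-hand side of each reaction, and two molecules stand on the right-hand side. One of them is ketene, built from C9 and C7 and identical for both members. The other is an aldehyde, with C3 as its carbonyl carbon and O5 as its carbonyl oxygen. Reading across the drawings, C9-C3 breaks and O5-C7 breaks. These are opposite edges of the ring, so the ring is gone on the right-hand side. The other two ring bonds stay in place with a new bond order: C9-C7 rises to a double bond and C3-O5 rises to a double bond. The one group that differs is on C3: a 3-chlorophenyl ring in the 3-chlorophenyl member, a propyl chain in the propyl member. On the left-hand side it sits directly on a ring atom whose bonds change. On the right-hand side it is still on C3, now the aldehyde carbon.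

Structures are not part of the comparison: reactants and products are the gas-phase ones in both media; either member's reaction energy is a difference between the separate, relaxed molecules of the two sides: right-hand side less left-hand side; the level B3LYP-D3(BJ)/def2-SVP and electronic energy are common to the four reaction energies; reaction energies are ranked with their signs, the more negative being the lower, and not ranked at 1.0 kcal/mol or less apart.

In the gas phase the 3-chlorophenyl member shows a reaction energy of 26.8 kcal/mol, the propyl member one of 30.9 kcal/mol; the difference comes to 4.1 kcal/mol, and the lower value belongs to the 3-chlorophenyl member.

For the reaction energy in a conductor-like polarizable continuum model of acetonitrile the calculation returns 27.3 kcal/mol for the 3-chlorophenyl member and 31.3 kcal/mol for the propyl member: the 3-chlorophenyl member is lower in reaction energy by 4.0 kcal/mol.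

The difference, the propyl member's reaction energy less the 3-chlorophenyl member's, is itself a reaction energy: that of a formal exchange, the propyl member's reaction run forwards and the 3-chlorophenyl member's run backwards.

Putting the conductor-like model of acetonitrile in place of the gas phase shifts the 3-chlorophenyl member's reaction energy by +0.5 kcal/mol and the propyl member's by +0.4 kcal/mol; the difference was +4.1 kcal/mol and becomes +4.0 kcal/mol: a change of 0.1 kcal/mol.

From 138 reactions of this class 170 pairs were formed and counted: one reaction energy shifts by 0.4 kcal/mol and a pair's difference by 0.5 kcal/mol (median sizes); in eight pairs out of ten the difference changes by 1.0 kcal/mol at most; of 136 pairs with a lower member in the gas phase, that member is still the lower in the conductor-like model of acetonitrile in 129, the other one in none, and the call is too close in 7; this pair is part of that count.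

On a further pair from this class, estimate the difference in the conductor-like model of acetonitrile by the one in the gas phase; eight times out of ten the two lie within 1.0 kcal/mol; the lower member stays the lower in 129 of 136 pairs that can be ranked; for a single reaction energy the median shift, 0.4 kcal/mol, is not above the 0.5 kcal/mol by which a difference changes; the counts compare one setting with the other and give no verdict on the continuum model.

In this pair the difference changes by 0.1 kcal/mol, within the rule's 1.0 kcal/mol; in the gas phase as in the conductor-like model of acetonitrile, the lower reaction energy belongs to the 3-chlorophenyl member.

How often such an estimate holds was counted on some computed cases of the class; for further cases it may hold less often.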